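On the pyrone `O=c1o[cH:3][cH:7][cH:1][c:4]1C(F)(F)F`, a trifluoromethyl group sits on C4, which has the ring carbonyl carbon on one side and C1 on the other, while C3 carries one hydrogen and is tied to the ring oxygen. On the alkyne `FC(F)[C:8]#[CH:5]`, a difluoromethyl group sits on C8, and C5 is the terminal carbon, carrying one hydrogen. The product side is a single molecule, `O=C1O[C@H:3]2[CH:7]=[CH:1][C@:4]1(C(F)(F)F)[C:8](C(F)F)=[CH:5]2`.

As drawn, from left to right, this step is a Diels-Alder reaction of a 2-pyrone with an alkyne.

The pyrone is a six-membered ring of five carbons and one oxygen, with the carbonyl carbon between the ring oxygen and C4. Written with alternating bonds, it has double bonds at C7-C3 and C4-C1 and a single bond at C1-C7. Two bonds are new in the product: C4-C8 joins the carbon bearing the trifluoromethyl group to the carbon bearing the difluoromethyl group, and C3-C5 joins the carbon on the ring oxygen to the terminal alkyne carbon. No pair of atoms loses its bond altogether. C4-C1 drops to a single bond, C7-C3 drops to a single bond, and C1-C7 rises to a double bond. C8-C5, the triple bond of the alkyne, is drawn as a double bond in the product. C3 and C4 are bridgehead carbons there, linked by three bridges of two atoms each: the ring oxygen with the carbonyl carbon, C7 with C1, and C5 with C8. C4 has four carbon neighbours: the carbonyl carbon, C1, C8 and the carbon of the trifluoromethyl group. C3 has the ring oxygen, C7, C5 and its hydrogen.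

All energies are electronic energies in the gas phase; by reaction energy is meant the difference between the separate, relaxed molecules of the two sides; one set of geometries, optimised at B3LYP-D3(BJ)/def2-SVP, serves both levels.

This step's reaction energy is -40.4 kcal/mol at B3LYP-D3(BJ)/def2-SVP and -41.3 kcal/mol at ωB97M-V/def2-TZVP; the shift is -0.9 kcal/mol.

Over 389 counted steps of this class, the shift has its median at -2.1 kcal/mol; -3.2 kcal/mol to -1.2 kcal/mol holds eight of ten; this step is among those counted and lies over that span.

Given a further step of the class, the reaction energy at ωB97M-V/def2-TZVP is estimated as the one at B3LYP-D3(BJ)/def2-SVP less 2.1 kcal/mol, allowing 1.1 kcal/mol, as far as that span reaches from the median; what the margin covers is the shift's spread among the counted steps, not the error of either level.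

Worked on this step, -40.4 kcal/mol less 2.1 kcal/mol makes -42.5 kcal/mol; at ωB97M-V/def2-TZVP the calculation gives -41.3 kcal/mol, a gap of 1.2 kcal/mol, outside the margin.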